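Two bonds concern us in `C[C@H:9]([CH2:4][CH:6]=[CH2:8])[C:2](Cl)=[CH2:5]>>C/[CH:9]=[C:2](\Cl)[CH2:5][CH2:8][CH:6]=[CH2:4]`: C8-C5 has to form and C4-C9 has to break. Let us go round the drawing atom by atom. C9 carries the methyl group and is joined to C2, which carries the chlorine. C2 has its double bond to the methylene end C5. On the other arm, C4 is joined to C6, and C6 has its double bond to C8. In the same step, C6-C4 rises to a double bond and C9-C2 rises to a double bond, while C8-C6 drops to a single bond and C2-C5 drops to a single bond. The chlorine stays on C2 and the methyl group stays on C9.

The step drawn here, read from left to right, is a Cope rearrangement.

We take the saddle point and the minima on both sides from an optimisation at B3LYP-D3(BJ)/def2-SVP. At the saddle point the reacting atoms form a ring of six atoms, in a boat. Now we have three questions on the board. How high is the saddle point? Where does the product lie against the reactant? And how far does each number differ when we keep these structures and change the level?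

For the energies, unless something else is named, barriers are counted from the reactant at its lowest located minimum and given in electronic energy, in the gas phase, at B3LYP-D3(BJ)/def2-SVP. On the first question, the calculation arrives at a barrier that comes to 36.8 kcal/mol above the reactant at its lowest located minimum, in electronic energy at B3LYP-D3(BJ)/def2-SVP in the gas phase. For the second, we write down a -2.5 kcal/mol reaction energy between the reactant and the product, each at its lowest located minimum, in electronic energy at B3LYP-D3(BJ)/def2-SVP in the gas phase.

We now run single points on those structures. The next column on the board is M06-2X/6-31G(d). Here the step has a barrier that comes to 41.5 kcal/mol above the reactant at its lowest located minimum, in electronic energy at M06-2X/6-31G(d)//B3LYP-D3(BJ)/def2-SVP in the gas phase. The two ends of the path stand at a -1.8 kcal/mol reaction energy between the reactant and the product, each at its lowest located minimum, in electronic energy at M06-2X/6-31G(d)//B3LYP-D3(BJ)/def2-SVP in the gas phase. We note the shift on the board: from B3LYP-D3(BJ)/def2-SVP to M06-2X/6-31G(d)//B3LYP-D3(BJ)/def2-SVP the barrier, counted from the reactant at its lowest located minimum, rises by 4.7 kcal/mol; both barriers are in electronic energy in the gas phase.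

Next we change the basis set and write M06-2X/def2-TZVP in a new column. This single point brings a barrier that comes to 41.6 kcal/mol above the reactant at its lowest located minimum, in electronic energy at M06-2X/def2-TZVP//B3LYP-D3(BJ)/def2-SVP in the gas phase. Between the two ends we now have a -1.6 kcal/mol reaction energy between the reactant and the product, each at its lowest located minimum, in electronic energy at M06-2X/def2-TZVP//B3LYP-D3(BJ)/def2-SVP in the gas phase. Against the column we started with, from B3LYP-D3(BJ)/def2-SVP to M06-2X/def2-TZVP//B3LYP-D3(BJ)/def2-SVP the barrier, counted from the reactant at its lowest located minimum, rises by 4.8 kcal/mol; both barriers are in electronic energy in the gas phase.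

Then we turn to PBE0-D3(BJ)/def2-SVP for the final column. The saddle point now stands at a barrier that comes to 39.1 kcal/mol above the reactant at its lowest located minimum, in electronic energy at PBE0-D3(BJ)/def2-SVP//B3LYP-D3(BJ)/def2-SVP in the gas phase. The ends of the path give a -2.8 kcal/mol reaction energy between the reactant and the product, each at its lowest located minimum, in electronic energy at PBE0-D3(BJ)/def2-SVP//B3LYP-D3(BJ)/def2-SVP in the gas phase. Once more we enter the shift: from B3LYP-D3(BJ)/def2-SVP to PBE0-D3(BJ)/def2-SVP//B3LYP-D3(BJ)/def2-SVP the barrier, counted from the reactant at its lowest located minimum, rises by 2.3 kcal/mol; both barriers are in electronic energy in the gas phase.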